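The question asks how high the barrier of the step `COC(=O)C[N:4]=[N+:8]=[N-:6].FC[C:9]#[CH:7]>>COC(=O)C[n:4]1[n:8][n:6][cH:7][c:9]1CF` is, and how its number depends on the kind of energy and on the zero of the count. In the azide `COC(=O)C[N:4]=[N+:8]=[N-:6]`, N4 carries a methylene group that leads to the ester group, and N6 is the terminal nitrogen. In the alkyne `[CH:7]#[C:9]CF`, C9 carries the fluoromethyl group and C7 carries a hydrogen. Two bonds must form: N4-C9 and N6-C7. The product `COC(=O)Cn1nncc1CF` holds a five-membered ring of three nitrogens and two carbons. Its fluoromethyl group sits on the ring carbon next to the nitrogen that bears the methylene group. The step drawn here, read from left to right, is a 1,3-dipolar cycloaddition of an azide to an alkyne.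

The forecaster judged the alkyne to be only weakly activated. It reasoned that the ester group would do little to speed the addition. The forecaster argued that this placement of the two groups would add to the barrier. It reasoned that turning the dipole and the triple bond into the ring with two new bonds would drive the reaction energy. The forecaster expected both substituents to act as spectators.

To fix the convention: unless something else is named, barriers are counted from the separated molecules and given in electronic energy, in the gas phase, at ωB97M-V/def2-TZVP//B3LYP-D3(BJ)/def2-SVP. The step has a 17.7 kcal/mol barrier at ωB97M-V/def2-TZVP//B3LYP-D3(BJ)/def2-SVP in the gas phase, in electronic energy, above the separated molecules. The blind forecast of 26.0 kcal/mol for the barrier in electronic energy above the separated molecules at ωB97M-V/def2-TZVP//B3LYP-D3(BJ)/def2-SVP in the gas phase proved 8.3 kcal/mol too high.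

With zero-point energy comes an 18.5 kcal/mol barrier at ωB97M-V/def2-TZVP//B3LYP-D3(BJ)/def2-SVP in the gas phase, in electronic energy with zero-point energy, above the separated molecules. Enthalpy gives an 18.1 kcal/mol barrier at ωB97M-V/def2-TZVP//B3LYP-D3(BJ)/def2-SVP in the gas phase, in enthalpy, above the separated molecules. Harmonic free energy brings a 30.0 kcal/mol barrier at ωB97M-V/def2-TZVP//B3LYP-D3(BJ)/def2-SVP in the gas phase, in free energy (harmonic, 1 atm), above the separated molecules. The treatment of low modes after Grimme yields a 31.2 kcal/mol barrier at ωB97M-V/def2-TZVP//B3LYP-D3(BJ)/def2-SVP in the gas phase, in free energy (low modes after Grimme, 1 atm), above the separated molecules. The standard state says at which pressure or concentration each molecule is counted: a gas at a fixed pressure, a dissolved species at a fixed molar concentration. On that molar footing the harmonic treatment stands at a 28.2 kcal/mol barrier at ωB97M-V/def2-TZVP//B3LYP-D3(BJ)/def2-SVP in the gas phase, in free energy (harmonic, 1 M), above the separated molecules. The Grimme treatment stands at a 29.3 kcal/mol barrier at ωB97M-V/def2-TZVP//B3LYP-D3(BJ)/def2-SVP in the gas phase, in free energy (low modes after Grimme, 1 M), above the separated molecules.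

So far every count began at the separated molecules. The two partners also form a complex at the reactant end of the path, and that minimum is a second zero. Counted from the complex of the two partners the barrier in electronic energy at B3LYP-D3(BJ)/def2-SVP in the gas phase is 7.3 kcal/mol higher than counted from the separated molecules. One caution: in a basis of this size each partner borrows the other's basis functions once the two are close, which lowers the complex and the transition state by a few kcal/mol against the separated molecules (basis-set superposition). Now the barrier from the complex itself. The calculation shows a 22.8 kcal/mol barrier at ωB97M-V/def2-TZVP//B3LYP-D3(BJ)/def2-SVP in the gas phase, in electronic energy, above the complex of the two partners. Harmonic free energy yields a 24.8 kcal/mol barrier at ωB97M-V/def2-TZVP//B3LYP-D3(BJ)/def2-SVP in the gas phase, in free energy (harmonic, 1 atm), above the complex of the two partners.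

On where the step leads, the blind forecast of -64.0 kcal/mol for the reaction energy in electronic energy between the separate, relaxed molecules of the two sides at ωB97M-V/def2-TZVP//B3LYP-D3(BJ)/def2-SVP in the gas phase proved 13.7 kcal/mol too high. The calculation arrives at a reaction energy of -77.7 kcal/mol at ωB97M-V/def2-TZVP//B3LYP-D3(BJ)/def2-SVP in the gas phase, in electronic energy, between the separate, relaxed molecules of the two sides. The path has a reaction energy of -72.6 kcal/mol at ωB97M-V/def2-TZVP//B3LYP-D3(BJ)/def2-SVP in the gas phase, in electronic energy, between the minima at the two ends of the path. It also has a reaction energy of -72.0 kcal/mol at B3LYP-D3(BJ)/def2-SVP in the gas phase, in electronic energy, between the minima at the two ends of the path.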